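`C[C:4](=[O:9])[C@H:8](C(F)(F)F)[SiH:3](C)C>>C/[C:4]([O:9][SiH:3](C)C)=[CH:8]\C(F)(F)F`

`C[C:4](=[O:9])[C@H:8](c1ccccn1)[SiH:3](C)C>>C/[C:4]([O:9][SiH:3](C)C)=[CH:8]\c1ccccn1`

As drawn, from left to right, either reaction is a 1,3-shift of a silyl group from carbon to oxygen.

In both reactions the frame is the same: the carbonyl carbon C4 carries a methyl group and a double bond to O9, and it is joined to C8, which bears one hydrogen and a dimethylsilyl group through the silicon atom Si3. Each reactant is a methyl ketone with silicon on its alpha carbon. In the trifluoromethyl member and the 2-pyridyl member alike, the Si3-O9 bond forms and the Si3-C8 bond breaks in the same step. The carbonyl bond C4-O9 drops to a single bond, and C8-C4 rises to a double bond. The silicon keeps its two methyl groups and its hydrogen throughout. The one group that is changed is the remaining substituent on C8: in the trifluoromethyl member it is a carbon bearing three fluorine atoms, and in the 2-pyridyl member it is a six-membered ring with one nitrogen, bound through the ring carbon next to that nitrogen. This group sits directly on a reacting atom, C8, one end of the breaking bond. Each product is a silyl enol ether: C4 carries the methyl group and O9, O9 carries the dimethylsilyl group, and C8 carries its hydrogen and the changed group.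

The geometries come from B3LYP-D3(BJ)/def2-SVP for both kinds of energy, the harmonic frequencies from the same level; either member's barrier starts from the reactant at its lowest located minimum; the level and the medium stay the same throughout: B3LYP-D3(BJ)/def2-SVP, in the gas phase; two barriers that lie 1.0 kcal/mol or less apart count as too close to call; to get the zero-point-corrected energy, the harmonic vibrations' zero-point energy is added to the electronic energy.

For the trifluoromethyl member the barrier in electronic energy is 29.6 kcal/mol, for the 2-pyridyl member it is 27.0 kcal/mol: the 2-pyridyl member has the lower barrier, by 2.6 kcal/mol.

In the zero-point-corrected energy the calculation gives 28.6 kcal/mol for the trifluoromethyl member and 26.1 kcal/mol for the 2-pyridyl member, a gap of 2.5 kcal/mol with the 2-pyridyl member as the lower.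

The change from electronic energy to the zero-point-corrected energy moves the trifluoromethyl member's barrier by -1.0 kcal/mol and the 2-pyridyl member's by -0.9 kcal/mol: the gap (the 2-pyridyl member's barrier less the trifluoromethyl member's) goes from -2.6 kcal/mol to -2.5 kcal/mol and so moves by 0.1 kcal/mol.

Taking the counted pairs of the class together, 196 pairs of 185 reactions, the median size of a barrier's move is 0.9 kcal/mol, that of a gap's move 0.2 kcal/mol; 0.3 kcal/mol or less is the move of eight gaps in ten; 127 of the pairs have a gap that is called in electronic energy: in the zero-point-corrected energy the order is kept in 122 of these, turned round in none and too close to call in 5; this pair is among those counted.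

Where a further pair of the class comes in, what the gap is in electronic energy serves as the estimate in the zero-point-corrected energy, and eight of ten stay within 0.3 kcal/mol of that; a single barrier is another matter: its median move, 0.9 kcal/mol, is at least twice the gap's, 0.2 kcal/mol; how true the harmonic treatment is lies outside these numbers.

With 0.1 kcal/mol, the move of this pair's gap lies within the allowance of 0.3 kcal/mol; the 2-pyridyl member has the lower barrier in electronic energy and in the zero-point-corrected energy alike: the order holds.

How often such an estimate holds was counted on some computed cases of the class; for further cases it may hold less often.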